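`C/[CH:3]=[CH:4]/[CH:7]=[CH2:2].O=C[C:5](F)=[CH2:9]>>C[C@H:3]1[CH:4]=[CH:7][CH2:2][C@:5](F)(C=O)[CH2:9]1`

`Br/[CH:3]=[CH:4]/[CH:7]=[CH2:2].O=C[C:5](F)=[CH2:9]>>O=C[C@@:5]1(F)[CH2:2][CH:7]=[CH:4][C@H:3](Br)[CH2:9]1`

Each of the two reactions drawn here, read from left to right, is a Diels-Alder reaction.

The dienophile is the same in both reactions, `[CH2:9]=[C:5](F)C=O`: an aldehyde whose C5 carries fluorine and the formyl group and is double-bonded to the methylene end C9. The diene also has the same carbon skeleton in both, the chain C3, C4, C7, C2, with double bonds C4-C3 and C2-C7 and a methylene end at C2. In both reactions two bonds form, C2-C5 and C3-C9, and no connection between atoms is lost. C5-C9, C2-C7 and C4-C3 each drop to a single bond, and C7-C4 rises to a double bond. The one group that is changed stands on C3: the methyl member has a methyl group there, the bromo member a bromine atom. C3 is a terminus of the diene and gains a bond, which places the changed group directly on a reacting atom. Each product is a cyclohexene, a ring of six atoms running C3, C4, C7, C2, C5, C9. In that ring C9 lies between the two substituted carbons, and each product is drawn as a single stereoisomer with stereocentres at C3 and C5.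

The geometries come from the gas phase for both media; the zero of both barriers is the separated molecules; every barrier below is an electronic energy at B3LYP-D3(BJ)/def2-SVP; no lower barrier is named where the two lie within 1.0 kcal/mol. In the gas phase the barrier is 10.9 kcal/mol for the methyl member and 11.5 kcal/mol for the bromo member: the two lie 0.6 kcal/mol apart, too close to call. For the methyl member the barrier in a conductor-like polarizable continuum model of acetonitrile is 10.3 kcal/mol, for the bromo member it is 11.4 kcal/mol; the gap is 1.1 kcal/mol, and the lower barrier is the methyl member's. With the change of medium the methyl member's barrier moves by -0.6 kcal/mol and the bromo member's by -0.1 kcal/mol; the gap, the bromo member's barrier less the methyl member's, goes from +0.6 kcal/mol to +1.1 kcal/mol: a move of 0.5 kcal/mol. With 3,860 pairs of 4,097 reactions of this class counted, barriers move by 0.8 kcal/mol in the median, gaps by 0.4 kcal/mol, each taken without its sign; in eight of ten pairs the gap moves by 1.0 kcal/mol at most; of the 2,234 pairs whose gap is called in the gas phase, the order in the conductor-like model of acetonitrile is the same in 1,898, the reverse in 3 and too close to call in 333; the class's count takes in this pair too. With a further pair of the class in view, the gap in the conductor-like model of acetonitrile is usually found within 1.0 kcal/mol of the gap in the gas phase; the barriers themselves move at least twice as far: 0.8 kcal/mol in the median against 0.4 kcal/mol; what is counted is what the change of medium does to a pair's gap, not the error of the continuum model. With 0.5 kcal/mol, the move of this pair's gap lies within the allowance of 1.0 kcal/mol; too close to call in the gas phase, the pair's order is called in the conductor-like model of acetonitrile: the methyl member has the lower barrier.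

How often such an estimate holds was counted on some computed cases of the class; for further cases it may hold less often.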